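`C[C:7]1(/[CH:4]=[CH:2]\[N:6]=[CH2:5])N[O:8]1`

Let us take this rearrangement bond by bond. One bond has to be made, C5-O8, and one bond has to be broken, C7-O8. That is the whole list of bonds that appear or disappear, and everything else is a shuffle of double bonds between them.

Look at the reactant, `C[C:7]1(/[CH:4]=[CH:2]\[N:6]=[CH2:5])N[O:8]1`. You see a three-membered ring made of C7, a nitrogen and O8. C7 also carries a methyl group and a chain, and you can walk along that chain: C7, then C4, then C2, then N6, then the methylene end C5. Now look at the product, `C[C:7]1=[CH:4][CH:2]=[N:6][CH2:5][O:8]N1`. O8 has left C7 and is attached to C5, while it keeps its bond to the ring nitrogen. What does that do to the ring? The small ring is gone and a seven-membered ring stands in its place.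

What about the chain? Read the drawn structures. C5-N6 drops to a single bond. C2-N6 rises to a double bond. C4-C2 drops to a single bond. C7-C4 rises to a double bond. Count the reacting atoms: O8, C7, C4, C2, N6, C5. That makes six, and at the transition state the reacting atoms form a ring of six atoms.

So here are the questions you carry along the path. Where does the transition state lie? How far along are the two bonds to O8 when the system gets there? How high is the top?

Two conventions come in at this place. For the energies, the level is B3LYP-D3(BJ)/def2-SVP in the gas phase and the energies are given in electronic energy, unless something else is named; a barrier is counted from the minimum at the reactant end of the path. For the bonds, by bond order is meant the Wiberg bond order in the IAO basis.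

Start near the reactant end and keep your eye on O8 and its two carbon partners. 4% into the stretch of the path in which the bonds change, the electronic energy at B3LYP-D3(BJ)/def2-SVP in the gas phase stands at 5.3 kcal/mol above the minimum at the reactant end of the path; C5-O8 is 2.28 Å long (bond order 0.09), C7-O8 is 1.43 Å long (0.89).

What do you look at next? The same two distances and the same two bond orders, now at the top of the path. 62% into that stretch the energy stands at 21.9 kcal/mol; C5-O8 is 1.83 Å long (bond order 0.47), C7-O8 is 1.75 Å long (0.49).

Is that point really the top? Yes: the transition state comes at 62% of the stretch of the path in which the bonds change. And how do the two bonds to O8 compare there? The calculation gives a plain answer, namely that C5-O8 and C7-O8 are about equally far along at the transition state.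

Where does each of them pass its own midpoint? On the forming side, C5-O8 reaches half of its change at 59% of the stretch of the path in which the bonds change. On the breaking side, C7-O8 reaches half of its change at 62% of that stretch.

Does the path pause anywhere between its ends? According to the calculation, along the path the bonds change in one stage. And how is the position of the saddle point to be described? Here judged by how far the bond changes have come, the transition state is central.

That leaves the height. For the path you have just walked, the calculation gives a barrier in electronic energy above the minimum at the reactant end of the path at B3LYP-D3(BJ)/def2-SVP in the gas phase that comes to 21.9 kcal/mol. On the same geometries, the second calculation gives a barrier in electronic energy above the minimum at the reactant end of the path at ωB97M-V/def2-TZVP//B3LYP-D3(BJ)/def2-SVP in the gas phase that comes to 25.5 kcal/mol.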